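What happens to the bonds in `CC(C)[C@@H:7]1[C:3](=O)[CH:5]=[C:6]1C(F)(F)F>>CC(C)/[CH:7]=[C:6](/C(F)(F)F)[CH:5]=[C:3]=O`, and how far does the barrier of this step move between two kinds of calculation?

The one bond that has to be made or broken is C3-C7, which breaks; every other change is a change of order between atoms already joined. As drawn, from left to right, this step is an electrocyclic ring opening of a cyclobutenone to a vinylketene.

In the reactant, C3, C5, C6 and C7 make up a four-membered ring. C3 is the ketone carbon and carries the oxygen. C5 carries a hydrogen and is joined to C6 by the ring's double bond. C6 carries the trifluoromethyl group, and C7 is a stereocentre with a hydrogen and an isopropyl group. As C3-C7 breaks, the ring is lost and an open chain remains. C3-C5 rises to a double bond, and C3 now stands between two double bonds, one to the oxygen and one to C5, as the ketene unit. C5-C6 drops to a single bond. C6-C7 rises to a double bond, which joins the carbon bearing the trifluoromethyl group to the carbon bearing the isopropyl group.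

Geometries from B3LYP-D3(BJ)/def2-SVP; on them electronic energies in the gas phase, barriers from the minimum at the reactant end of the path. -1.9 kcal/mol: by so much this step's barrier moves from B3LYP-D3(BJ)/def2-SVP, 28.6 kcal/mol, to B3LYP-D3(BJ)/def2-TZVP, 26.7 kcal/mol. For that change the class's median is -1.4 kcal/mol over 96 steps computed alike; eight of ten lie between -1.9 kcal/mol and -1.1 kcal/mol; this step lies at the lower edge of that span. The barrier at B3LYP-D3(BJ)/def2-SVP with the class's median added came within 0.5 kcal/mol of the barrier at B3LYP-D3(BJ)/def2-TZVP in eight of ten or more of these steps: allow for as much on a next step of the class. This step itself: 28.6 kcal/mol at B3LYP-D3(BJ)/def2-SVP against 26.7 kcal/mol at B3LYP-D3(BJ)/def2-TZVP, 1.9 kcal/mol apart; with the median added 27.2 kcal/mol, 0.5 kcal/mol apart: within the allowance. This step is itself among the 96 steps counted.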